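Question: for the rearrangement `N[C:4](=O)[C@H:9](O)[C:8](O)=[O:6]>>N[C:4](=O)[O:6]/[C:8](O)=[CH:9]/O`, how high is the barrier, how long are the two changing bonds at the saddle point, and where on the path does the saddle point lie?

On seeing the structures, the forecaster thought of a shift of the carbamoyl carbon C4 from the alpha carbon C9 to the carbonyl oxygen O6 of the neighbouring acid group. The drawn structures show what has to happen. In the reactant `N[C:4](=O)[C@H:9](O)[C:8](=[O:6])O`, C4 is bonded to C9, C9 is bonded to C8, and C8 carries O6 as its carbonyl oxygen. In the product `N[C:4](=O)[O:6]/[C:8](O)=[CH:9]/O`, C4 hangs on O6. So C9-C4 breaks and C4-O6 forms. C9-C8 rises to a double bond, and C8-O6 drops to a single bond. The reacting atoms C4, C9, C8 and O6 make up a ring of four atoms at the transition state. The hydroxyl hydrogens stay where they are drawn.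

The forecaster reasoned that a shift of an acyl-type carbon through so small a ring should be costly. It reasoned that the migrating carbon would have to keep partial bonds to both C9 and O6 at once. The electrons left at C9 were expected to find only limited support from the adjacent hydroxyl group and from the developing double bond to C8. The forecaster argued that donation from the amide nitrogen into C4 would take away some of the electrophilic character that the bridging carbon needs, and that this would push the barrier up. A climb beyond what heat alone could supply was therefore expected. As to the position, the forecaster judged that the bond to be broken and the bond to be made should be of like strength. It assumed that the product would lie neither clearly below nor clearly above the reactant. The saddle point was therefore expected near the middle of the path, with both partial bonds stretched into a roughly symmetric bridge.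

Now to the computed geometry, beginning with the new bond. The optimised saddle point has C4-O6 at 1.82 Å at the transition state. For this distance, the forecast of 1.85 Å for C4-O6 is 0.03 Å longer than the calculated value and counts as a hit. The bond to be given up starts with C9-C4 at 1.56 Å at the reactant end of the path, and the saddle point shows C9-C4 at 2.20 Å at the transition state. The forecast of 2.05 Å for C9-C4 is 0.15 Å shorter than the calculated value and counts as a hit. The structure is a true saddle point with a single imaginary frequency of 739i cm-1.

How far have the two bonds come at that point? A word on the measures: the bond orders are of Wiberg's kind, in the IAO basis and the charges are IAO charges, at B3LYP-D3(BJ)/def2-SVP. By these bond orders, C4-O6 has made 39% of its change in bond order at the transition state, and C9-C4 has made 70% of its change in bond order. In the mean, the two forming and breaking bonds have made 54% of their change in bond order on average. On where the saddle point lies, the blind forecast that the transition state would be central holds: the transition state is central.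

The energy remains. By convention, energies are given in electronic energy at M06-2X/def2-TZVP//B3LYP-D3(BJ)/def2-SVP in the gas phase, unless something else is named, and a barrier is counted from the minimum at the reactant end of the path. The product side comes out with a reaction energy of 20.7 kcal/mol in electronic energy between the minima at the two ends of the path at M06-2X/def2-TZVP//B3LYP-D3(BJ)/def2-SVP in the gas phase. At this level, the product lies higher relative to the reactant than the forecaster had assumed. The calculation finds a 76.7 kcal/mol barrier in electronic energy above the minimum at the reactant end of the path at M06-2X/def2-TZVP//B3LYP-D3(BJ)/def2-SVP in the gas phase. Against that number, the blind forecast of 60.0 kcal/mol for the barrier in electronic energy above the minimum at the reactant end of the path at M06-2X/def2-TZVP//B3LYP-D3(BJ)/def2-SVP in the gas phase lies 16.7 kcal/mol under the calculated value.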